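`CO[C@@H:4]([CH:9]=[CH2:7])[C@@H:8](C(F)(F)F)[CH:3]=[CH2:5]`

Let us start with what sits where on the board. C4 carries a methoxy group and C8 carries a trifluoromethyl group, and C4 and C8 are bonded to each other. Each of the two also bears an alkene: C9 and C7 on C4, C3 and C5 on C8. Here is the step as we draw it: `CO[C@@H:4]([CH:9]=[CH2:7])[C@@H:8](C(F)(F)F)[CH:3]=[CH2:5]>>CO/[CH:4]=[CH:9]\[CH2:7][CH2:5]/[CH:3]=[CH:8]/C(F)(F)F`. The step drawn here, read from left to right, is a Cope rearrangement. C7-C5 forms and C4-C8 breaks; C9-C4 rises to a double bond, C8-C3 rises to a double bond, C7-C9 drops to a single bond and C3-C5 drops to a single bond. At the transition state the reacting atoms C4, C9, C7, C5, C3 and C8 form a ring of six atoms, and that ring is a boat.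

What should we look for? The forecaster pictured the methoxy group as a pi-donor that would stabilise developing radical or cationic character at C4. The forecaster reasoned that the trifluoromethyl group would act as a strong acceptor and weaken the adjacent bond. With donor and acceptor on its two ends, the breaking of C4-C8 should run ahead of the forming of C7-C5. The forecaster expected a penalty for the boat to remain, and the donor-acceptor pairing should lower the cost somewhat. The forecaster expected a roughly central transition state because the reaction should be only mildly exothermic. The forecaster expected one concerted stage with a single saddle.

Before we put any energy on the board, we fix the convention: unless something else is named, an energy here is an electronic energy at B3LYP-D3(BJ)/def2-SVP in the gas phase and a barrier is counted from the minimum at the reactant end of the path. The bond orders are of Wiberg's kind, in the IAO basis.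

Now we walk along the path from the reactant end. Where does the transition state lie? The transition state is reached at 49% of the stretch of the path in which the bonds change. We keep our eye on C7-C5 and C4-C8 right beside it. 50% of the way along the stretch of the path in which the bonds change, the electronic energy at B3LYP-D3(BJ)/def2-SVP in the gas phase lies 32.0 kcal/mol above the minimum at the reactant end of the path; C7-C5 measures 2.37 Å (bond order 0.31), C4-C8 measures 2.33 Å (0.30).

How high is the climb? It comes out as a 40.6 kcal/mol barrier in electronic energy above the minimum at the reactant end of the path at ωB97M-V/def2-TZVP//B3LYP-D3(BJ)/def2-SVP in the gas phase. Next to that stands a 32.0 kcal/mol barrier in electronic energy above the minimum at the reactant end of the path at B3LYP-D3(BJ)/def2-SVP in the gas phase. The blind forecast of 32.0 kcal/mol for the barrier in electronic energy above the minimum at the reactant end of the path at B3LYP-D3(BJ)/def2-SVP in the gas phase proved exactly right, which counts as a hit.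

Do the two bonds change together or one after the other? The blind forecast that C4-C8 would change before C7-C5 along the path holds: along the path C4-C8 changes before C7-C5. C4-C8 has made half of its change by 38% of the stretch of the path in which the bonds change, and C7-C5 has made half of its change by 63% of that stretch. As to the position of the saddle, the blind forecast that the transition state would be central holds: the two forming and breaking bonds have made 48% of their change in bond order at the transition state, on average: by that measure (under 40% early, over 60% late) it is central; where it lies on the way, in per cent of the stretch, is another measure. The blind forecast that the path would run in one stage holds: along the path the bonds change in one stage.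

On the far side of the saddle we look at C7-C5 and C4-C8 again. 97% of the way along the stretch of the path in which the bonds change, the electronic energy at B3LYP-D3(BJ)/def2-SVP in the gas phase lies 8.4 kcal/mol above the minimum at the reactant end of the path; C7-C5 measures 1.69 Å (bond order 0.90), C4-C8 measures 2.71 Å (0.02). The point at 97% of that stretch is not the path's end: its energy stands 14.6 kcal/mol above the minimum at the product end of the path. For the step as a whole, the calculation gives a -6.2 kcal/mol reaction energy in electronic energy between the minima at the two ends of the path at B3LYP-D3(BJ)/def2-SVP in the gas phase.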